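Let's begin with the groups on and next to the reacting atoms, and for that you need the structures in front of you: `C/[N+:1]([CH2-:2])=[CH:4]\C#N.C[Se][CH:9]=[CH2:8]>>C[Se][C@@H:9]1[CH2:2][N:1](C)[C@@H:4](C#N)[CH2:8]1`. The step drawn here, read from left to right, is a 1,3-dipolar cycloaddition of an azomethine ylide to an alkene.

Take the ylide. What sits on its nitrogen? N1 carries a methyl group and a formal positive charge, and its other two neighbours are both reacting atoms, C2 and C4. C2 is a methylene end: two hydrogens, a formal negative charge, and no other group. C4 is drawn with a double bond to N1, and it bears one hydrogen and the cyano group. So one end of the ylide has a substituent and the other has none.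

Now the alkene. What does it carry? C9 bears one hydrogen and a methylselanyl group, attached through selenium. C8 is a plain methylene end with two hydrogens.

Which atoms meet? Two bonds form. C4-C8 joins the carbon with the cyano group to the methylene end of the alkene. C2-C9 joins the methylene end of the ylide to the carbon with the selenium group. C8-C9 drops to a single bond, and so does N1-C4.

What is new in the product? It has a saturated five-membered ring with one nitrogen, and the formal charges are gone. C4 now bears the cyano group and one hydrogen inside that ring, and C9 bears the methylselanyl group and one hydrogen. Each of these two carbons is a stereocentre as drawn. The transition state of this step has the exo shape.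

Geometries from B3LYP-D3(BJ)/def2-SVP; on them electronic energies in the gas phase, barriers from the complex of the two partners. A complex of the two molecules lies 5.5 kcal/mol below them at B3LYP-D3(BJ)/def2-SVP, and the saddle point 0.8 kcal/mol below them: counted from the separated molecules the barrier would be negative, so the barriers here count from the complex. Keep basis-set superposition in mind: with a double-zeta basis, partners that sit close use each other's basis functions, so the complex and the saddle point both come out a few kcal/mol too low relative to the separated molecules. From B3LYP-D3(BJ)/def2-SVP to ωB97M-V/def2-TZVP this step's barrier goes from 4.7 kcal/mol to 5.7 kcal/mol: by +1.0 kcal/mol. That move has a median of +1.5 kcal/mol in its class (308 steps computed alike) and runs from +0.4 kcal/mol to +2.5 kcal/mol in eight of ten: this step lies inside that span. For a next step of this class computed alike: add the class's median to the barrier at B3LYP-D3(BJ)/def2-SVP and allow for 1.1 kcal/mol: in eight of ten or more of these steps the sum lay that near the barrier at ωB97M-V/def2-TZVP. This step's own sum, 6.2 kcal/mol, misses its barrier at ωB97M-V/def2-TZVP by 0.5 kcal/mol: within the allowance; with nothing added the two barriers lie 1.0 kcal/mol apart; this step is one of the 308 steps counted.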